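`Brc1ccc([C@@H:3]2[CH2:2][C@H:9]3[CH:11]=[CH:7][C@@H:1]2[CH:4]=[CH:5]3)cc1>>Brc1ccc([CH:3]=[CH2:2])cc1.[cH:9]1[cH:11][cH:7][cH:1][cH:4][cH:5]1`

`O=C(C(F)(F)F)[C@@H:3]1[CH2:2][C@@H:9]2[CH:11]=[CH:7][C@H:1]1[CH:4]=[CH:5]2>>O=C(C(F)(F)F)[CH:3]=[CH2:2].[cH:9]1[cH:11][cH:7][cH:1][cH:4][cH:5]1`

The two reactions drawn here belong to one class: read from left to right, each is a retro-Diels-Alder loss of an alkene from a bicyclooctadiene to an arene.

The single change between the two structures lies on C3. The 4-bromophenyl member carries a 4-bromophenyl ring there, bound through a ring carbon with the bromine para to that link. The trifluoroacetyl member carries a trifluoroacetyl group there, bound through its carbonyl carbon, which also holds the oxygen and a trifluoromethyl group. The rest of the two reactants is drawn alike. Each is a bicyclooctadiene in which the bridgehead carbons C1 and C9 are linked by three two-carbon bridges. One bridge, C3-C2, is saturated, with C3 bound to C1 and the unsubstituted methylene carbon C2 bound to C9. The other two bridges, C11-C7 and C4-C5, each hold a drawn double bond. In both members two bonds break, C9-C2 and C1-C3, and no new bond forms between separate atoms. C3-C2 rises to a double bond. The varied group thus sits directly on a reacting atom: C3 loses its bond to C1, and the group stays attached to C3. Each reactant gives two molecules. C9, C11, C7, C1, C4 and C5 make up the six-membered ring of benzene, the same product in both members. C3 and C2 make up the alkene, which carries the varied group on C3.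

The level and the medium stay the same throughout: B3LYP-D3(BJ)/def2-SVP, in the gas phase; a barrier means, for both members, the height above the reactant at its lowest located minimum; a gap is called only where it is larger than 1.0 kcal/mol; each structure is optimised at B3LYP-D3(BJ)/def2-SVP, and the harmonic frequencies are computed on it at the same level; for the free energies every molecule counts as an ideal gas at 1 atm and 298.15 K.

For the 4-bromophenyl member the barrier in electronic energy is 23.3 kcal/mol, for the trifluoroacetyl member it is 18.2 kcal/mol: the two lie 5.1 kcal/mol apart, and the trifluoroacetyl member has the lower barrier.

In free energy one finds a barrier of 20.4 kcal/mol for the 4-bromophenyl member and of 16.0 kcal/mol for the trifluoroacetyl member: the two lie 4.4 kcal/mol apart, and the trifluoroacetyl member has the lower barrier.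

From electronic energy to free energy the 4-bromophenyl member's barrier moves by -2.9 kcal/mol and the trifluoroacetyl member's by -2.2 kcal/mol; the gap between the two, counted as the trifluoroacetyl member's barrier less the 4-bromophenyl member's, changes from -5.1 kcal/mol to -4.4 kcal/mol, by 0.7 kcal/mol.

With 130 pairs of 110 reactions of this class counted, a gap moves by 0.2 kcal/mol in the median where a barrier moves by 2.9 kcal/mol (sizes alone), and by 0.6 kcal/mol or less in eight pairs of ten; of the 61 pairs with a called gap in electronic energy the order is the same in free energy for 60, the other way round for none and too close to call for 1; this pair is one of those counted.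

If a further pair of this class is in question, take the gap in electronic energy as the estimate of the gap in free energy, usually to within 0.6 kcal/mol; against a gap's 0.2 kcal/mol, a barrier's own median move is 2.9 kcal/mol: twice as much or more; what is counted is what the change of the kind of energy does to a pair's gap, not the error of the harmonic treatment.

Worked on this pair: a move of 0.7 kcal/mol, beyond the allowance of 0.6 kcal/mol; the trifluoroacetyl member has the lower barrier in electronic energy and in free energy alike: the order holds.

How often such an estimate holds was counted on some computed cases of the class; for further cases it may hold less often.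

Outside that comparison, on the same geometries, the more reliable ωB97M-V/def2-TZVP gives electronic barriers of 31.7 kcal/mol for the 4-bromophenyl member and 26.8 kcal/mol for the trifluoroacetyl member.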